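What do the two paths share before they part? They share the starting pair and the kind of change. One partner is the alkyne `CC(=O)C(C)(C)[C:5]#[CH:7]`: its terminal carbon C7 bears one hydrogen, and its inner carbon C5 is joined to a quaternary carbon that carries two methyl groups and an acetyl group. The other partner is the small molecule `C[S:3][OH:8]`, in which S3 bears a methyl group and O8, and O8 bears H8. In each path two bonds form and one breaks, all in the same step: a carbon takes H8, the other carbon takes S3, and O8-H8 breaks. O8 stays on S3 in both products, with S3-O8 going from a single to a double bond, and the triple bond between C5 and C7 becomes a double bond.

The fork lies in which alkyne carbon takes which atom. One path is drawn as `CC(=O)C(C)(C)[C:5]#[CH:7].C[S:3][OH:8]>>CC(=O)C(C)(C)[C:5](=[CH2:7])[S@@:3](C)=[O:8]`. Here C5-S3 forms and C7-H8 forms, and the product has sulfur next to the quaternary carbon and C7 as a methylene end. The other path is drawn as `CC(=O)C(C)(C)[C:5]#[CH:7].C[S:3][OH:8]>>CC(=O)C(C)(C)/[CH:5]=[CH:7]/[S@@:3](C)=[O:8]`. Here C7-S3 forms and C5-H8 forms, and the product has sulfur on the terminal carbon and the former H8 on C5.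

Nothing about the energies can be read from these drawings, so the open points have to be put as questions. What do the two transition states look like? How high is each barrier? Which features of the two paths differ, and which do not? One convention comes in ahead of any talk of progress: the bond orders are of Wiberg's kind, in the IAO basis, at B3LYP-D3(BJ)/def2-SVP.

Take the path that puts sulfur on C5. What has to be known about its saddle point is where the three changing bonds stand, and the optimised structure has 1.47 Å for C7-H8 and 2.38 Å for C5-S3 and 1.14 Å for O8-H8 at the transition state of the sulfur at more substituted carbon path. Now the path that puts sulfur on C7, where the same three questions apply to other atoms. Its saddle point has 1.48 Å for C5-H8 and 2.32 Å for C7-S3 and 1.15 Å for O8-H8 at the transition state of the sulfur at less substituted carbon path. Where do these two structures lie along their paths? The transition state is early in both paths.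

Distances describe the shape of a saddle point; its height needs an energy. Unless something else is named, an energy here is an electronic energy at ωB97M-V/def2-TZVP on geometries from B3LYP-D3(BJ)/def2-SVP in the gas phase and a barrier is counted from the separated molecules. With that settled, what are the two barriers? From the sulfur at less substituted carbon path to the sulfur at more substituted carbon path the barrier in electronic energy above the separated molecules at ωB97M-V/def2-TZVP//B3LYP-D3(BJ)/def2-SVP in the gas phase goes down by 2.9 kcal/mol, from 14.3 kcal/mol to 11.4 kcal/mol. The comparison of the two paths comes to this: the sulfur at more substituted carbon path is favoured over the sulfur at less substituted carbon path, of the paths computed.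

A gap is one number, and a sceptic wants each possible difference checked on its own. Start at the far end of the paths: what separates the two products? The reaction energy in electronic energy between the separate, relaxed molecules of the two sides at ωB97M-V/def2-TZVP//B3LYP-D3(BJ)/def2-SVP in the gas phase on the sulfur at less substituted carbon path, -30.6 kcal/mol, and that on the sulfur at more substituted carbon path, -31.1 kcal/mol, are about the same.

Next comes the transfer of the hydrogen. How does H8 stand between O8 and its new carbon on the path with sulfur on C5? At the transition state of the sulfur at more substituted carbon path, O8-H8 and C7-H8 are about equally far along. And on the path with sulfur on C7? At the transition state of the sulfur at less substituted carbon path, O8-H8 and C5-H8 are about equally far along.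

What about the overall shape of the two saddle points? The two paths are about the same in the O8-H8 distance, the mean share of their change in bond order that the three forming and breaking bonds have made and the synchronicity, all at the transition state. One distance remains to be set side by side, the new contact between carbon and sulfur, and the calculation has C5-S3 at 2.38 Å at the transition state of the sulfur at more substituted carbon path. Its counterpart is C7-S3 at 2.32 Å at the transition state of the sulfur at less substituted carbon path.

One check is left: what do the barriers look like at the level of the geometries? The barrier in electronic energy above the separated molecules at B3LYP-D3(BJ)/def2-SVP in the gas phase on the sulfur at more substituted carbon path, 4.8 kcal/mol, is lower than that on the sulfur at less substituted carbon path, 8.8 kcal/mol.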